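`COC(=O)[CH:5]=[N+:1]=[N-:2].C[C:3]#[C:8]Br`

C5-C3 and N2-C8 are the two bonds to be made in `COC(=O)[CH:5]=[N+:1]=[N-:2].C[C:3]#[C:8]Br>>COC(=O)[C@@H:5]1[N:1]=[N:2][C:8](Br)=[C:3]1C`, and no bond has to break outright.

Which atoms of the diazo ester take part? C5 is the carbon that bears the ester group and one hydrogen, and it is double-bonded to N1, which carries the formal positive charge. N1 is double-bonded in turn to the terminal N2, which carries the formal negative charge. The chain C5, N1, N2 thus has two ends, C5 and N2, and these are the atoms that take up new partners.

And the alkyne? C3 and C8 are joined by a triple bond. C3 bears the methyl group and C8 bears the bromine, so each of the two carbons has one substituent beside the triple bond.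

Which end goes to which carbon? The product as drawn settles it: C5 is bonded to C3, the carbon with the methyl group, and N2 is bonded to C8, the carbon with the bromine. The bromine thus stands on the ring carbon bonded to N2, and the methyl group on the ring carbon bonded to C5.

What becomes of the old bonds? C5-N1 drops to a single bond, and C3-C8 drops from a triple to a double bond. N1-N2 is drawn double on both sides of the arrow, and the formal charges on N1 and N2 are absent from the product. C5 ends with four single bonds, to N1, to C3, to the ester carbon and to hydrogen, and it is drawn as a stereocentre.

What shape does the passage take? At the transition state the reacting atoms C5, N1, N2, C8 and C3 form a ring of five atoms, and the calculation has the ester carbonyl group s-trans to the reacting C5-N1 double bond.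

How high is this saddle point?

No structure was relaxed in a solvent: each number there rests on single points at the gas-phase geometries and is set against the gas phase; energies are electronic, at B3LYP-D3(BJ)/def2-SVP, the barrier counted from the complex of the two partners; 0.5 kcal/mol or less counts as about the same.

The calculation gives a barrier of 24.4 kcal/mol in the gas phase.

For acetonitrile, the conductor-like model lowers the barrier by 0.2 kcal/mol; SMD lowers it by 1.0 kcal/mol: the first counts as about the same as in the gas phase.

For toluene, the conductor-like model lowers the barrier by 0.1 kcal/mol; SMD lowers it by 0.7 kcal/mol: the first counts as about the same as in the gas phase.

Acetonitrile and toluene leave the barrier about where the other does, 0.1 kcal/mol apart, both in the conductor-like model.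

By charge is meant the IAO charge.

The labelled atoms are C5, N1 and N2 of the diazo ester and C3 and C8 of the alkyne: C5-C3 and N2-C8 form at them, C5-N1 drops to a single bond, C3-C8 drops from a triple to a double bond, and N1-N2 is the bond drawn double on both sides.

At the transition state the labelled atoms bear 0.22 e less charge, signs aside, than at the reactant end of the path.

Of every 100 steps computed alike whose labelled atoms bear over 0.10 e less charge, signs aside, at the transition state, acetonitrile in the conductor-like model lowers the barrier in 31, leaves it about the same in 35 and raises it in 34: this step is one of the 35 with about the same barrier; in SMD acetonitrile lowers this step's barrier.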